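Here is the problem as it is set. We are given the step `N[C@H:6]([CH:9]=O)[C@H:2](O)[CH3:4]>>N/[CH:6]=[CH:2]/O.O=[CH:9][CH3:4]`, in which one molecule falls into two. How high is the barrier above the reactant, and where between the two sides does the transition state stand?

The saddle point and the energies are the RGD1 data set's: electronic energies at B3LYP-D3/TZVP in the gas phase, each side as the set optimised it, each molecule on its own. The set assigned the saddle point to this reaction with a trained classifier and reports no path followed from it at a DFT level. Bond orders (Wiberg, IAO basis) and IAO charges are ours, at B3LYP-D3(BJ)/def2-SVP on the set's geometries.

We read the structures to begin with. In the reactant, C6 bears the amino group and the aldehyde carbon C9, and its neighbour C2 bears the hydroxyl group and the methyl carbon C4. In the products, C4 sits on C9. So C4-C9 forms, C2-C4 breaks, C6-C9 breaks, and C2-C6 rises to a double bond. The four reacting carbons make a ring of four atoms, and no hydrogen changes place.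

What would one say from the drawing alone? The forecaster reasoned that handing a methyl carbon over within a four-membered ring should give poor orbital overlap. It reasoned that the amino and hydroxyl groups would help the saddle point only indirectly, and that the carbonyl at C9 should ease acceptance of the methyl group. The forecaster expected both breaking bonds to be stretched but not severed, and it thought C6-C9 would be the shorter of the two.

Now the height. The calculation gives a barrier above the reactant that comes to 79.9 kcal/mol. On that height: the blind forecast of 68.0 kcal/mol for the barrier was 11.9 kcal/mol too low. For the two sides the calculation gives a reaction energy that comes to 21.2 kcal/mol. The way back then has a reverse barrier above the separate products that comes to 58.8 kcal/mol.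

Next we ask about the geometry of the ring. The calculation shows lengths of 1.87 Å for C4-C9 and 2.31 Å for C2-C4 and 1.60 Å for C6-C9 at the transition state. On the methyl bond that breaks: the forecast of 2.15 Å for C2-C4 was 0.16 Å too short. On the bond to the aldehyde carbon: the forecast of 2.05 Å for C6-C9 was 0.45 Å too long.

How far has each bond come? In bond order, C2-C4 has made 74% of its change in bond order, and C6-C9 has made 16% of its change in bond order. For the new bond, C4-C9 has made 58% of its change in bond order. The calculation also gives a C2-C6 bond order of 1.05. That leaves the position: on average the three forming and breaking bonds stand at 50% of their change in bond order, and the saddle point is central.

Answer: a barrier of 79.9 kcal/mol above the reactant at B3LYP-D3/TZVP; a central transition state.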